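`CC(C)C1([S@H+:3][Si-:7](C)C)CC1`

Which bonds have to be made and broken in this step, and how much should I allow for when I quote its barrier?

The two bonds in question are Si7-H3 and S3-H3, and both stand in the drawn reaction: `CC(C)C1([S@H+:3][Si-:7](C)C)CC1>>CC(C)C1([S:3][SiH:7](C)C)CC1`. As drawn, from left to right, this step is a shift of a hydrogen from sulfur to silicon in the Lewis adduct of a silylene with a single thiol molecule, the second half of the insertion into the S-H bond, computed in the gas phase.

Take the reactant. It holds a three-membered carbon ring, and one ring carbon carries both an isopropyl group and the sulfur. S3 bears a formal positive charge and has three neighbours: that ring carbon, H3 and Si7. Si7 bears a formal negative charge and carries two methyl groups besides S3, which gives it three neighbours as well. In the step, H3 leaves S3 and lands on Si7: S3-H3 breaks and Si7-H3 forms, one bond of each kind, both at H3. The new bond in the product is Si7-H3, and the drawing now carries no formal charge. S3 has two neighbours there, the ring carbon and Si7, and Si7 has four: the former H3, S3 and the two methyl groups.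

On geometries from B3LYP-D3(BJ)/def2-SVP throughout: electronic energies in the gas phase, with barriers from the reactant at its lowest located minimum. This step's barrier reads 11.1 kcal/mol at B3LYP-D3(BJ)/def2-SVP and 15.7 kcal/mol at ωB97M-V/def2-TZVP, a move by +4.6 kcal/mol. Of its class 141 steps are computed alike: for them that move has a median of +3.7 kcal/mol, and eight of ten lie between +2.9 kcal/mol and +4.8 kcal/mol: this step lies inside that span. The ωB97M-V/def2-TZVP barrier of a next step computed alike is estimated from its B3LYP-D3(BJ)/def2-SVP barrier by adding the class's median, and 1.1 kcal/mol is the allowance: it held in eight of ten or more of these steps. Left as it stands, this step's 11.1 kcal/mol at B3LYP-D3(BJ)/def2-SVP lies 4.6 kcal/mol from its barrier at ωB97M-V/def2-TZVP; the sum with the median is 14.8 kcal/mol, 0.9 kcal/mol the distance left: within the allowance. This step belongs to the 141 steps counted.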